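`Fc1cc(F)cc(-c2ccc[c:7]([N+:6]#[C-:4])c2)c1`

Two bonds to track in this step, C7-C4 and C7-N6: `Fc1cc(F)cc(-c2ccc[c:7]([N+:6]#[C-:4])c2)c1>>Fc1cc(F)cc(-c2ccc[c:7]([C:4]#[N:6])c2)c1`. The step drawn here, read from left to right, is a rearrangement of an isocyanide to a nitrile.

The reactant, `[C-:4]#[N+:6][c:7]1cccc(-c2cc(F)cc(F)c2)c1`, is two benzene rings joined by a single carbon-carbon bond. The ring that reacts holds C7. The bond to the second ring stands meta to C7, and the other four carbons of this ring each carry a hydrogen. The second ring carries two fluorine atoms, each meta to the bond between the rings, plus three hydrogens. None of its bonds changes in this step.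

Now the reacting atoms. C7 is a ring carbon with no hydrogen on it: it has its two ring neighbours and N6. N6 is bonded to C7 and, by a triple bond, to C4. C4 is the end atom of the group and has no other bond. As drawn, N6 has a formal plus charge and C4 a formal minus charge.

One bond forms, C7-C4, and one bond breaks, C7-N6. C4 and N6 are joined by a triple bond on both sides of the arrow, and the two ring bonds at C7 are drawn the same on both sides. No hydrogen takes part, and no atom enters or leaves.

The product is `[N:6]#[C:4][c:7]1cccc(-c2cc(F)cc(F)c2)c1`. New in it is the bond C7-C4: the ring carbon C7 now bears a cyano group through C4, N6 is the end atom with the triple bond as its only bond, and the formal charges are gone.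

In this class one molecule passes through the saddle point; level, geometries and harmonic frequencies: B3LYP-D3(BJ)/def2-SVP, gas phase; both barriers count from the reactant at its lowest located minimum. The energy that vibrations keep at absolute zero, the zero-point energy, differs between starting point and saddle point: that difference is added. This reaction's barrier: 42.2 kcal/mol in electronic energy, 40.5 kcal/mol with zero-point energy; the correction is -1.7 kcal/mol. In the 192 reactions counted for this class the median correction is -1.6 kcal/mol, four in five from -1.8 kcal/mol to -1.6 kcal/mol. A margin of 0.2 kcal/mol around the electronic barrier less 1.6 kcal/mol took in at least four in five of these reactions: keep it for a further reaction. Here: 40.6 kcal/mol with the median correction, 40.5 kcal/mol by the calculation: 0.1 kcal/mol apart, inside the margin.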